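`O=[C:5]([CH:2]=[N+:1]=[N-:8])[CH2:3]COC(F)(F)F>>[N:8]#[N:1].O=[C:5]=[CH:2][CH2:3]COC(F)(F)F`

`O=[C:5]([CH:2]=[N+:1]=[N-:8])[CH2:3]CC1CCC1>>[N:8]#[N:1].O=[C:5]=[CH:2][CH2:3]CC1CCC1`

Read from left to right, both reactions drawn here are of one class: each is a Wolff rearrangement.

Both the trifluoromethoxy member and the cyclobutyl member share one reacting core: a carbonyl carbon, C5, bonded to the carbonyl oxygen, to the methylene carbon C3 and to C2, which carries one hydrogen and the diazo unit of N1 and N8. Each molecule is an open-chain diazo ketone, and two carbons link C5 to the varied group: C3 and one unlabelled methylene carbon. The bond changes are the same in both reactions. C2-N1 breaks, and N1 and N8 leave as dinitrogen, with N1-N8 rising to a triple bond. C3-C5 breaks and C3-C2 forms, which passes C3 from C5 to C2. C5-C2 rises to a double bond. The unlabelled methylene carbon bears the one group that is changed: in the trifluoromethoxy member a trifluoromethoxy group, attached through its oxygen, and in the cyclobutyl member a four-membered carbon ring, attached through one ring carbon. This group stands on no labelled atom; the unlabelled methylene carbon separates it from C3. Each reaction gives dinitrogen and a ketene, in which C5 is double-bonded to oxygen and to C2, while C2 carries C3 and the intact chain.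

Every barrier below is an electronic energy in the gas phase; for either member a barrier is the height above the reactant at its lowest located minimum; no structure is optimised anew for either level: the geometries are those of B3LYP-D3(BJ)/def2-SVP; at 1.0 kcal/mol or less a gap counts as too close to call.

At B3LYP-D3(BJ)/def2-SVP, the trifluoromethoxy member has a barrier of 44.9 kcal/mol and the cyclobutyl member one of 43.6 kcal/mol, a gap of 1.3 kcal/mol with the cyclobutyl member as the lower.

At B3LYP-D3(BJ)/def2-TZVP the barrier is 39.0 kcal/mol for the trifluoromethoxy member and 37.7 kcal/mol for the cyclobutyl member: the two lie 1.3 kcal/mol apart, and the cyclobutyl member has the lower barrier.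

Between B3LYP-D3(BJ)/def2-SVP and B3LYP-D3(BJ)/def2-TZVP the two barriers move by -5.9 kcal/mol (the trifluoromethoxy member) and -5.9 kcal/mol (the cyclobutyl member); the gap, the cyclobutyl member's barrier less the trifluoromethoxy member's, stays at -1.3 kcal/mol: no move, to the tenth.

Taking the counted pairs of the class together, 135 pairs of 108 reactions, by size, the median move is 5.9 kcal/mol for a barrier and 0.6 kcal/mol for a gap, and eight gaps of ten move by 1.1 kcal/mol or less; of the 64 pairs whose gap is called at B3LYP-D3(BJ)/def2-SVP, the order is kept at B3LYP-D3(BJ)/def2-TZVP by 52, turned round by none and too close to call for 12; the count holds this pair too.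

Turning to a further pair of the class, carry the gap over from B3LYP-D3(BJ)/def2-SVP to B3LYP-D3(BJ)/def2-TZVP unchanged and allow 1.1 kcal/mol, which covers eight cases of ten; against a gap's 0.6 kcal/mol, a barrier's own median move is 5.9 kcal/mol: twice as much or more; what is counted is how the change of level carries through a pair, not the error of either level.

The gap of this pair moves by 0.0 kcal/mol, which lies within the 1.1 kcal/mol of eight in ten; the pair's order holds: the cyclobutyl member has the lower barrier at B3LYP-D3(BJ)/def2-SVP and at B3LYP-D3(BJ)/def2-TZVP.

How often such an estimate holds was counted on some computed cases of the class; for further cases it may hold less often.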